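`CCCC1([S@H+:8][SiH2-:4])CC1>>CCCC1([S:8][SiH3:4])CC1`

`CC(C)(C)C1([S@@H+:8][SiH2-:4])CC1>>CC(C)(C)C1([S:8][SiH3:4])CC1`

Read from left to right, both reactions drawn here are of one class: each is a shift of a hydrogen from sulfur to silicon in the Lewis adduct of a silylene with a single thiol molecule, the second half of the insertion into the S-H bond, computed in the gas phase.

The single change between the two structures is one group: the propyl member has a straight chain of three carbons where the tert-butyl member has a carbon bearing three methyl groups. Each molecule contains a cyclopropane ring, and the varied group stands on one of its carbons. That same ring carbon is bonded to S8. The varied group therefore sits next to S8, on neither of the atoms that exchange H8. Each reactant carries two formal charges, positive on S8 and negative on Si4. S8 is bonded to the ring carbon, to Si4 and to H8, and Si4 carries two hydrogens. In both members the Si4-H8 bond forms and the S8-H8 bond breaks. The products are neutral: S8 links the ring carbon to Si4, which now carries three hydrogens, the former H8 among them.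

Which barrier is the lower is said only for gaps over 1.0 kcal/mol; both levels use one set of geometries, optimised at B3LYP-D3(BJ)/def2-SVP; electronic energy and the gas phase apply to every barrier here; the zero of both barriers is the reactant at its lowest located minimum.

At M06-2X/def2-TZVP, the propyl member has a barrier of 19.2 kcal/mol and the tert-butyl member one of 20.8 kcal/mol: the propyl member has the lower barrier, by 1.6 kcal/mol.

At ωB97M-V/def2-TZVP one finds a barrier of 20.3 kcal/mol for the propyl member and of 21.8 kcal/mol for the tert-butyl member; the propyl member's is the lower by 1.5 kcal/mol.

Between M06-2X/def2-TZVP and ωB97M-V/def2-TZVP the two barriers move by +1.1 kcal/mol (the propyl member) and +1.0 kcal/mol (the tert-butyl member); taken as the tert-butyl member's barrier less the propyl member's, the gap is +1.6 kcal/mol at M06-2X/def2-TZVP and +1.5 kcal/mol at ωB97M-V/def2-TZVP, a move of 0.1 kcal/mol.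

Over 123 counted pairs, made of 117 reactions of this class, a barrier's move has a median size of 1.1 kcal/mol, a gap's move one of 0.1 kcal/mol, and eight of ten gaps move by no more than 0.3 kcal/mol; of the 61 pairs whose gap is called at M06-2X/def2-TZVP, the order at ωB97M-V/def2-TZVP is the same in 57, the reverse in none and too close to call in 4; this pair is among those counted.

As for a further pair of this class, the gap at ωB97M-V/def2-TZVP is estimated as the gap at M06-2X/def2-TZVP, plus or minus 0.3 kcal/mol in eight cases of ten; a barrier by itself moves by 1.1 kcal/mol in the median, at least twice as far as a gap (0.1 kcal/mol); the 0.3 kcal/mol comes from the spread of the gaps' moves and says nothing of the error of either level.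

Worked on this pair: a move of 0.1 kcal/mol, within the allowance of 0.3 kcal/mol; the pair's order holds: the propyl member has the lower barrier at M06-2X/def2-TZVP and at ωB97M-V/def2-TZVP.

How often such an estimate holds was counted on some computed cases of the class; for further cases it may hold less often.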